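Let us write the step on the board and read it slowly: `COC(=O)[N-:2]/[N+:5](C)=[N:8]/C.CO[C:7]#[C:4]C>>COC(=O)[N:2]1[N:5](C)[N:8](C)[C:7](OC)=[C:4]1C`. On seeing these structures the forecaster thought first of polarity. As drawn, from left to right, this step is a 1,3-dipolar cycloaddition of an azimine to an alkyne. Partner A is `C/[N:8]=[N+:5](\C)[N-:2]C(=O)OC`, which bears N2, N5 and N8, and partner B is `C[C:4]#[C:7]OC`, which bears C4 and C7.

Before we follow that thought, we read the groups off the drawing. N2 carries the methoxycarbonyl group and a formal negative charge, N5 carries a methyl group and a formal positive charge, and N8 carries a methyl group. On the triple bond, C7 carries the methoxy group and C4 carries a methyl group. Two bonds form, N8-C7 and N2-C4, and they close a five-membered ring in which a double bond joins C7 and C4 and the N8-N5 double bond has dropped to a single bond.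

Now we walk through the polarity argument as it was made. The forecaster reasoned that the methoxy group would push electron density onto C4. C4 should then be the nucleophilic end of the alkyne, and C7 should be its electrophilic end. The methoxycarbonyl group was thought to spread the negative charge of N2, which should make N2 the less nucleophilic end of the three nitrogens. N8 should be the more nucleophilic end, since it bears only a methyl group. The forecaster concluded that N8 should reach for C7 and that this bond should be clearly the shorter one at the transition state. N2-C4 was expected to stay long, since that pair should approach reluctantly. For the barrier, the forecaster reasoned that a small frontier gap and matched charges should keep the climb down. It thought that bending the linear triple bond should cost something in return. The forecaster judged these two effects against each other and named one figure for the barrier above the complex. The forecaster pictured one bond advanced and the other still long, and it concluded that the transition state should be central.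

Now we turn to the calculation, and we begin at the saddle point with the two new bonds. The optimised structure has N8-C7 measuring 2.11 Å at the transition state. The forecast of 2.05 Å for N8-C7 was 0.06 Å too short, which counts as a hit. At the other end of the ring we find N2-C4 measuring 2.27 Å. The forecast of 2.50 Å for N2-C4 was 0.23 Å too long. For scale, we set beside these N8-C7 measuring 1.41 Å at the product end of the path and N2-C4 measuring 1.45 Å.

We also want a second measure besides distance. By bond order is meant the Wiberg bond order in the IAO basis, by charge the IAO charge, at B3LYP-D3(BJ)/def2-SVP. The two new contacts show an N8-C7 bond order of 0.33 at the transition state and an N2-C4 bond order of 0.26. Inside the partners we find an N8-N5 bond order of 1.32, an N5-N2 bond order of 1.25 and a C7-C4 bond order of 2.35. Counting each new bond against its own change, N8-C7 stands at 31% of its change in bond order, and N2-C4 stands at 27% of its change in bond order. The two forming bonds have made 29% of their change in bond order on average. At the transition state, N8-C7 and N2-C4 are about equally far along. And what does the whole path look like? Along the path the bonds change in one stage. As for where the saddle point sits, the blind forecast that the transition state would be central does not hold: the transition state is early.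

Next we look at the frontier orbitals of the two molecules. The gap from the HOMO of partner A to the LUMO of partner B at B3LYP-D3(BJ)/def2-SVP, 7.7 eV, is larger than the gap from the HOMO of partner B to the LUMO of partner A at B3LYP-D3(BJ)/def2-SVP, 4.9 eV. On the matter of charge, partner A has taken up 0.04 e of charge at the transition state, and partner B has given up 0.04 e of charge at the transition state.

Energies come at the end of our walk through the numbers. Unless something else is named, an energy here is an electronic energy at ωB97M-V/def2-TZVP on geometries from B3LYP-D3(BJ)/def2-SVP in the gas phase, and a barrier is counted from the complex of the two partners. We start with what the two molecules pay to reach the saddle point. The electronic distortion energy of partner A at B3LYP-D3(BJ)/def2-SVP in the gas phase, 12.3 kcal/mol, is smaller than that of partner B, 13.5 kcal/mol. What they get back comes as an electronic interaction energy of -19.4 kcal/mol between the two distorted partners at the transition state at B3LYP-D3(BJ)/def2-SVP in the gas phase. Then we ask about the surrounding medium. Going from the gas phase to the SMD (solvation model based on density) continuum model of toluene at B3LYP-D3(BJ)/def2-SVP, in electronic energy, raises the barrier, counted from the separated molecules, by 2.1 kcal/mol. Going from the gas phase to the SMD (solvation model based on density) continuum model of acetonitrile at B3LYP-D3(BJ)/def2-SVP, in electronic energy, raises the barrier, counted from the separated molecules, by 4.6 kcal/mol. For the step as a whole, the calculation gives a reaction energy of -54.8 kcal/mol in electronic energy between the minima at the two ends of the path at ωB97M-V/def2-TZVP//B3LYP-D3(BJ)/def2-SVP in the gas phase. That leaves the height of the pass itself, from the complex. With the saddle point and the minima on both sides kept as optimised at B3LYP-D3(BJ)/def2-SVP, the barrier in electronic energy above the complex of the two partners in the gas phase comes to 17.6 kcal/mol at B3LYP-D3(BJ)/def2-SVP, 20.0 kcal/mol at B3LYP-D3(BJ)/def2-TZVP, 16.2 kcal/mol at PBE0-D3(BJ)/def2-SVP, 18.4 kcal/mol at PBE0-D3(BJ)/def2-TZVP and 21.1 kcal/mol at ωB97M-V/def2-TZVP. The blind forecast of 18.0 kcal/mol for the barrier in electronic energy above the complex of the two partners at ωB97M-V/def2-TZVP//B3LYP-D3(BJ)/def2-SVP in the gas phase was 3.1 kcal/mol too low.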